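`C[C:2]#[CH:7].C1CCC([S:8][OH:1])C1>>C/[CH:2]=[CH:7]/[S@:8](C1CCCC1)=[O:1]`

`C[C:2]#[CH:7].C1CC([S:8][OH:1])C1>>C/[CH:2]=[CH:7]/[S@@:8](C1CCC1)=[O:1]`

Taken from left to right as drawn, the one reaction is a syn addition of a sulfenic acid to an alkyne over five centres, giving the vinyl sulfoxide and so is the other.

The cyclopentyl member and the cyclobutyl member share their alkyne and their reacting atoms. On the left-hand side of each stands propyne, with a methyl group on C2 and a terminal hydrogen on C7, beside a sulfenic acid whose sulfur S8 bears the hydroxyl group made up of O1 and H1. The right-hand side of each is a single molecule, a vinyl sulfoxide in which S8 is bonded to C7 and to O1, and the former H1 stands on C2. Two new bonds form, C2-H1 and C7-S8, and the O1-H1 bond breaks. C2-C7 is drawn as a triple bond on the left-hand side and as a double bond on the right-hand side; the sulfur-oxygen bond is drawn single on the left-hand side and double on the right-hand side. The one group changed is the ring on sulfur. The cyclopentyl member has a saturated ring of five carbon atoms, the cyclobutyl member a saturated ring of four. In each member, one ring carbon is bonded to S8 on both sides of the reaction. The changed group therefore stands on an atom whose bonds change.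

The structures of reactants and products were optimised once, at B3LYP-D3(BJ)/def2-SVP, and their harmonic frequencies come from that level too; right-hand side less left-hand side, taken between the separate, relaxed molecules of the two sides: that is either member's reaction energy; the level B3LYP-D3(BJ)/def2-SVP and the gas phase are common to the four reaction energies; a difference of 1.0 kcal/mol or less is too close to call; above that, the lower reaction energy is the more negative or less positive one; the zero-point-corrected energy of a molecule is its electronic energy together with what its harmonic vibrations hold at absolute zero.

In electronic energy, -27.7 kcal/mol is computed as the reaction energy of the cyclopentyl member, -26.4 kcal/mol as that of the cyclobutyl member: a difference of 1.3 kcal/mol, and the cyclopentyl member lies lower.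

The cyclopentyl member's reaction energy in the zero-point-corrected energy amounts to -24.7 kcal/mol, the cyclobutyl member's to -23.4 kcal/mol; the cyclopentyl member's reaction energy is the lower of the two, by 1.3 kcal/mol.

The difference, the cyclobutyl member's reaction energy less the cyclopentyl member's, is what a formal exchange would cost or give: the cyclobutyl member's reaction forwards together with the cyclopentyl member's backwards.

The shifts from electronic energy to the zero-point-corrected energy are +3.0 kcal/mol (the cyclopentyl member) and +3.0 kcal/mol (the cyclobutyl member): the difference stays at +1.3 kcal/mol, the same to the tenth.

The count for this class covers 217 pairs built from 172 reactions: a pair's difference changes by a median of 0.1 kcal/mol, against 2.9 kcal/mol for a reaction energy alone, both as sizes; in eight pairs out of ten the change is 0.2 kcal/mol or less; ranking is possible in electronic energy for 144 pairs: in the zero-point-corrected energy the ranking comes out the same in 143, opposite in none, too close to call in 1; that count includes this pair.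

On a further pair from this class, take the difference as it stands in electronic energy and use that value in the zero-point-corrected energy: eight pairs out of ten stay within 0.2 kcal/mol; in 143 of the 144 ranked pairs the lower member stays the same; for a single reaction energy the median shift is 2.9 kcal/mol, two times the difference's 0.1 kcal/mol or more; agreement between the two settings is counted; the accuracy of the harmonic treatment is a separate matter.

In this pair the difference is the same to the tenth at both settings, within the rule's 0.2 kcal/mol; the ranking is the same both times: the cyclopentyl member lies lower in electronic energy and in the zero-point-corrected energy.

How often such an estimate holds was counted on some computed cases of the class; for further cases it may hold less often.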